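How far along its path does the saddle point of this step lie, how does that go with the reaction energy, and does this step go with its class? At the reactant end of the path, where no bond has yet started to change, two separate molecules stand, and the reaction as drawn takes them to one: `CC(=O)[N-:3][N+:8](C)=[CH2:6].FC(F)(F)[C:9]#[CH:4]>>CC(=O)[N:3]1[N:8](C)[CH2:6][CH:4]=[C:9]1C(F)(F)F`. As drawn, from left to right, this step is a 1,3-dipolar cycloaddition of an azomethine imine to an alkyne.

Take the azomethine imine. Its chain runs from an acetyl group through N3 to N8 and on to C6. N3 carries the acetyl group and a formal negative charge. N8 carries a methyl group and a formal positive charge, and it is joined to C6 by a double bond. C6 is a methylene end, with two hydrogens and no other substituent. Now the alkyne. C4 is its terminal carbon and holds one hydrogen. C9 is its inner carbon and holds a trifluoromethyl group.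

Which bonds change can be read off the product. Two bonds form: C6-C4 joins the methylene end to the hydrogen-bearing alkyne carbon, and N3-C9 joins the acetyl-bearing nitrogen to the carbon with the trifluoromethyl group. No atom leaves either molecule, so every atom of the reactants is found in the product. C6-N8 drops to a single bond. C4-C9, triple in the alkyne, is double in the product.

The product is a five-membered ring, read round as N3, N8, C6, C4, C9 and back to N3. Each substituent stays where it stood: the acetyl group on N3, the methyl group on N8, the hydrogen on C4, the trifluoromethyl group on C9. C6 now has N8 and C4 as neighbours and remains a methylene group. Neither nitrogen carries a formal charge in the product. Of the four atoms that take up the new bonds, N3 and C9 each bear a group beyond hydrogen, C4 bears one hydrogen and C6 two. In the ring, the carbon with the trifluoromethyl group stands next to the nitrogen with the acetyl group.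

A bond's progress is the share made of its change in Wiberg bond order from end to end of the path; the energies, electronic, in the gas phase, at B3LYP-D3(BJ)/def2-SVP, count from the complex of the two partners. 6.5 kcal/mol up to the saddle point, -61.3 kcal/mol from end to end of the path. At the saddle point C6-C4 measures 2.25 Å (bond order 0.28) and N3-C9 measures 2.37 Å (bond order 0.22). At the saddle point the two forming bonds have come 23% of their way on the mean; its class, 57 steps computed alike, has a median of 24%, with eight of ten from 23% to 26%: this step lies at the lower edge of that span. Halved at the median of their reaction energies, -58.7 kcal/mol, these steps show a median of 24% at the saddle points of the more downhill half and of 25% in the other half: in this class the two halves do not part clearly; this step is of the more downhill half. Three classes computed alike, in the order of their median reaction energies, each with that median and with the median of how far the bonds have come at its saddle points: this step's class, 57 steps: -58.7 kcal/mol, 24%; a transfer of two hydrogens from an amine borane to a carbonyl group, 97 steps: -15.3 kcal/mol, 38%; an electrocyclic ring opening of a cyclobutenone to a vinylketene, 632 steps: -1.5 kcal/mol, 59%.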